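The forecaster reasoned from `c1ccc(Cc2cccc[n:2]2)cc1.[CH2:3]1[O:1][O:9]1>>c1ccc(Cc2cccc[n+:2]2[O-:1])cc1.[CH2:3]=[O:9]` that N2 would use its lone pair to attack O1. The step drawn here, read from left to right, is an oxidation of a pyridine at nitrogen to its N-oxide by a dioxirane. Partner A is `c1ccc(Cc2cccc[n:2]2)cc1`, which bears N2, and partner B is `[CH2:3]1[O:1][O:9]1`, which bears O1, C3 and O9.

I read the drawing before anything else. Partner A is a six-membered ring with one nitrogen, and a benzyl group stands on the ring carbon next to N2. Partner B is a three-membered ring. Its atoms are O1, O9 and C3, and C3 carries two hydrogens. The drawn bonds are clear to me. N2-O1 forms. O1-O9 breaks. O1-C3 breaks. O9-C3 rises to a double bond. One ring oxygen moves across to the nitrogen, and the other stays on the carbon. I commit to that bookkeeping.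

Now I retell the forecast, one thought at a time. The forecaster judged that O1-O9 would be the weak link of the ring. The forecaster expected O1-C3 to stay nearly intact at the transition state. N2-O1 should still be long at that point, and O1-C3 should be only marginally longer than in the free ring. The forecaster reasoned that the product would lie strongly downhill, so the transition state should come early. The forecaster argued that a bare C3 would leave the ring as reactive as such a ring can be (a mistake, since electron-withdrawing groups on that carbon make a dioxirane more reactive still), and that this should keep the barrier down. It reasoned that a barrier counted from the complex would already have paid for association.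

Those are the commitments. I turn to the calculation, and I take the forming bond before the others. The optimised structure at the far end of the path has an N2-O1 distance of 1.27 Å at the product end of the path. Walking back along the path, I reach an N2-O1 distance of 1.82 Å at the transition state. The forecast of 1.95 Å for N2-O1 came out 0.13 Å too long, which counts as a hit.

Next I take one ring bond. The path opens with an O1-C3 distance of 1.38 Å at the reactant end of the path and reaches an O1-C3 distance of 1.44 Å at the transition state. The forecast of 1.47 Å for O1-C3 came out 0.03 Å too long, which counts as a hit.

The oxygen-oxygen link comes now. I write down an O1-O9 distance of 1.50 Å at the reactant end of the path and an O1-O9 distance of 1.91 Å at the transition state.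

Distances alone leave me short of a measure of bonding. The charges are IAO charges and the bond orders are of Wiberg's kind, in the IAO basis, at B3LYP-D3(BJ)/def2-SVP. For the three drawn changes I have a bond order of 0.48 for N2-O1 at the transition state, a bond order of 0.47 for O1-O9 and a bond order of 0.86 for O1-C3. O9-C3 carries a bond order of 1.15 for O9-C3.

How far has each bond come? N2-O1 has made 38% of its change in bond order. O1-O9 has made 53% of its change in bond order. O1-C3 has made 10% of its change in bond order. On average the three forming and breaking bonds stand at 34% of their change in bond order. The blind forecast that the transition state would be early holds: the transition state is early. Along the path O1-C3 lags behind O1-O9. The path has a single stage.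

Charge is my next question. I set a charge of -0.29 e on N2 at the reactant end of the path beside a charge of -0.03 e on N2 at the transition state. Then O9: I set a charge of -0.24 e on O9 at the reactant end of the path beside a charge of -0.48 e on O9 at the transition state. Partner A has given up 0.45 e of charge at the transition state. The orbitals come after that. The gap from the HOMO of partner A to the LUMO of partner B at B3LYP-D3(BJ)/def2-SVP, 5.8 eV, is smaller than the gap from the HOMO of partner B to the LUMO of partner A at B3LYP-D3(BJ)/def2-SVP, 6.7 eV.

Energy is what remains for me. Unless the sentence names something else, read every energy as free energy (low modes after Grimme, 1 M) at ωB97M-V/def2-TZVP on geometries from B3LYP-D3(BJ)/def2-SVP in the gas phase and every barrier as measured from the complex of the two partners. I begin with the cost of bending each partner. The electronic distortion energy of partner A at B3LYP-D3(BJ)/def2-SVP in the gas phase, 2.5 kcal/mol, is smaller than that of partner B, 28.6 kcal/mol. Against that stands an electronic interaction energy of -26.8 kcal/mol between the two distorted partners at the transition state at B3LYP-D3(BJ)/def2-SVP in the gas phase. The 2.5 kcal/mol of electronic energy to distort partner A, the 28.6 kcal/mol of electronic energy to distort partner B and the electronic interaction energy of -26.8 kcal/mol between them add up to the barrier of 4.3 kcal/mol in electronic energy above the separated molecules at B3LYP-D3(BJ)/def2-SVP in the gas phase.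

The step as a whole comes to a -29.1 kcal/mol reaction energy at ωB97M-V/def2-TZVP//B3LYP-D3(BJ)/def2-SVP in the gas phase, in free energy (low modes after Grimme, 1 M), between the minima at the two ends of the path.

I close on a 23.9 kcal/mol barrier at ωB97M-V/def2-TZVP//B3LYP-D3(BJ)/def2-SVP in the gas phase, in free energy (low modes after Grimme, 1 M), above the complex of the two partners. The blind forecast of 13.0 kcal/mol for the barrier in free energy (low modes after Grimme, 1 M) above the complex of the two partners at ωB97M-V/def2-TZVP//B3LYP-D3(BJ)/def2-SVP in the gas phase came out 10.9 kcal/mol too low.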